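Let us put both reactants on the board: `[CH2:2]=[C:9](OC)[O:5][CH2:7][C:1](=[CH2:6])c1ccoc1`, the 3-furyl member, and `[CH2:2]=[C:9](OC)[O:5][CH2:7][C:1](=[CH2:6])C(=O)N(C)C`, the dimethylcarbamoyl member. On C9 we have a methoxy group, with O5 beside it and a double bond out to C2. From O5 the chain runs through C7 to C1, and C1 holds a double bond to the methylene end C6. The varied group stands on C1: the 3-furyl ring in one member, the dimethylcarbamoyl group in the other.

We write the step for the 3-furyl member as `CO[C:9](=[CH2:2])[O:5][CH2:7][C:1](c1ccoc1)=[CH2:6]>>CO[C:9]([CH2:2][CH2:6][C:1](c1ccoc1)=[CH2:7])=[O:5]`. C2-C6 forms and O5-C7 breaks. C9-O5 rises to a double bond, as does C7-C1, while C2-C9 and C1-C6 each drop to a single bond. Counting C2, C9, O5, C7, C1 and C6, we have a ring of six reacting atoms. C1 keeps the same three neighbours throughout, and two of them, C6 and C7, are the atoms where a single bond is made and a single bond is lost. The group therefore sits next to those atoms.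

The forecaster reasoned that the group would act through conjugation and through the polarity it would lend to the ring. It pictured the 3-furyl ring as roughly neutral, and it expected that ring to give up part of its conjugation in the transition state. The forecaster expected the carbonyl of the dimethylcarbamoyl group to help by pulling density into the developing pi system. It also judged that the amide would forfeit less conjugation on the way up. The forecaster concluded that the dimethylcarbamoyl member would have the lower barrier, and it guessed a size for the gap.

Now the energies: unless something else is named, an energy here is an electronic energy at ωB97M-V/def2-TZVP on geometries from B3LYP-D3(BJ)/def2-SVP in the gas phase, and a barrier is counted from the reactant at its lowest located minimum. The blind forecast that the dimethylcarbamoyl member would have the lower barrier holds: the barrier in electronic energy above the reactant at its lowest located minimum at ωB97M-V/def2-TZVP//B3LYP-D3(BJ)/def2-SVP in the gas phase for the 3-furyl member, 25.1 kcal/mol, is higher than that for the dimethylcarbamoyl member, 21.8 kcal/mol. On the size of the gap, the blind forecast of 1.5 kcal/mol for the gap by which the dimethylcarbamoyl member would lie below the other, both barriers taken in electronic energy above the reactant at its lowest located minimum at ωB97M-V/def2-TZVP//B3LYP-D3(BJ)/def2-SVP in the gas phase, came out 1.8 kcal/mol too small, which counts as a hit. In the calculation, the barrier in electronic energy above the reactant at its lowest located minimum at ωB97M-V/def2-TZVP//B3LYP-D3(BJ)/def2-SVP in the gas phase of the 3-furyl member lies 3.3 kcal/mol above that of the dimethylcarbamoyl member.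

Next we look at the two transition states, one bond at a time. The bond orders are of Wiberg's kind, in the IAO basis, at B3LYP-D3(BJ)/def2-SVP. The transition state is early in both members.

The group on C1 has C7 as a neighbour. The bond to ask about next is O5-C7. The calculation has it that the share of its change in bond order that O5-C7 has made at the transition state of the dimethylcarbamoyl member, 36%, is smaller than that at the transition state of the 3-furyl member, 42%.

Now the forming bond C2-C6, at C6, the other neighbour of C1. The two members are about the same in the mean share of their change in bond order that the two forming and breaking bonds have made and the share of its change in bond order that C2-C6 has made, all at the transition state. Within the dimethylcarbamoyl member we set the two bonds against each other: O5-C7 and C2-C6 are about equally far along at the transition state of the dimethylcarbamoyl member.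

How evenly do the bonds change across the step? In the computed structures, the synchronicity at the transition state of the dimethylcarbamoyl member, 0.94, is larger than that at the transition state of the 3-furyl member, 0.82.

And where does the step end? Each product has the group on C1, with C1 now doubly bonded to C7: `C=C(CCC(=O)OC)c1ccoc1` and `C=C(CCC(=O)OC)C(=O)N(C)C`. The reaction energy in electronic energy between the separate, relaxed molecules of the two sides at ωB97M-V/def2-TZVP//B3LYP-D3(BJ)/def2-SVP in the gas phase for the dimethylcarbamoyl member, -39.1 kcal/mol, is lower than that for the 3-furyl member, -36.8 kcal/mol.

One further pair of barriers stands on the board: the barrier in electronic energy above the reactant at its lowest located minimum at B3LYP-D3(BJ)/def2-SVP in the gas phase for the 3-furyl member, 20.9 kcal/mol, is higher than that for the dimethylcarbamoyl member, 18.0 kcal/mol.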